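Start with what the forecaster could see, and what it could not. It had the two drawn structures, the list of bonds that change, and the question. It had no energy, no length and no bond order from any calculation. You are in the same position for the next minute, so look at the drawing: `[H]/N=[CH:1]\[N+:8]([O-:7])=[CH2:9]>>[H]/N=[CH:1]\[CH2:9][N:8]=[O:7]`.

What is bonded to what? In the reactant `[H]/N=[CH:1]\[N+:8](=[CH2:9])[O-:7]` the carbon C1 sits on N8. That nitrogen carries a formal positive charge, holds O7 as an oxide and is doubly bonded to the methylene carbon C9. In the product `[H]/N=[CH:1]\[CH2:9][N:8]=[O:7]` the same C1 sits on C9. So C9-C1 forms and C1-N8 breaks. In the drawing C9-N8 drops to a single bond and N8-O7 rises to a double bond. The atoms C1, N8 and C9 make up the three-membered ring of the transition state, and O7 stands outside it.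

How did the forecaster get from there to its guesses? The forecaster pictured C1 bridging N8 and C9 in a single shift. It reasoned that the migrating carbon would have to hold both partners with one lobe, and that the pi electrons would have to be rearranged toward oxygen as this happened. The forecaster thought that the imine group on C1 could stabilise the bridged carbon, but it expected the shift to stay electronically demanding. On the geometry, the forecaster expected the breaking bond to be stretched past a normal single bond yet not gone. It expected the forming bond to be the longer of the two, since the new bond should form only as the old one loosens. The forecaster judged that making and breaking would be roughly in balance, and it assumed that the overall energy change would be small, so the saddle point should stand in the middle of the path.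

Now to the calculation, beginning with the geometry. Where does the migrating carbon stand with respect to its new partner? The optimised saddle point has C9-C1 measuring 1.93 Å at the transition state. On that distance, the forecast of 2.05 Å for C9-C1 is 0.12 Å longer than the calculated value and counts as a hit. And the old partner? The same structure shows C1-N8 measuring 1.78 Å. The forecast of 1.95 Å for C1-N8 is 0.17 Å longer than the calculated value.

How far have the two bonds come? A word on terms comes in here: by bond order is meant the Wiberg bond order in the IAO basis, by charge the IAO charge, at B3LYP-D3(BJ)/def2-SVP. On that scale C9-C1 has covered 46% of the way to its product bond order at the transition state, and C1-N8 has covered 48% of the way to its product bond order. Regarding the place of the saddle point on the path, the blind forecast that the transition state would be central holds: the transition state is central.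

That leaves the height of the climb. You need the convention for it: what follows is electronic energy at ωB97M-V/def2-TZVP on geometries from B3LYP-D3(BJ)/def2-SVP in the gas phase wherever nothing else is named, with each barrier counted from the minimum at the reactant end of the path. For this shift the calculation gives a barrier in electronic energy above the minimum at the reactant end of the path at ωB97M-V/def2-TZVP//B3LYP-D3(BJ)/def2-SVP in the gas phase that comes to 49.4 kcal/mol. Set against that number, the blind forecast of 45.0 kcal/mol for the barrier in electronic energy above the minimum at the reactant end of the path at ωB97M-V/def2-TZVP//B3LYP-D3(BJ)/def2-SVP in the gas phase lies 4.4 kcal/mol under the calculated value.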